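`CC(=O)OC[C:2]1=[CH:4][CH:7]=[CH:3][C@@H:6]1[SiH3:8]`

A: The silyl group sits on C6, which also carries a hydrogen, and the acetoxymethyl group sits on C2, a ring neighbour of C6. The other ring neighbour of C6 is C3. Here is the step as drawn: `CC(=O)OC[C:2]1=[CH:4][CH:7]=[CH:3][C@@H:6]1[SiH3:8]>>CC(=O)OC[C:2]1=[CH:6][C@@H:3]([SiH3:8])[CH:7]=[CH:4]1`.

B: What else does the left side show about the ring?

A: The ring has five carbons and two double bonds. On the left those double bonds are C2-C4 and C3-C7, with the single bond C4-C7 between them. C6 is the one ring carbon outside the double bonds.

B: And the right side?

A: The silyl group stands on C3, the acetoxymethyl group is still on C2, and the double bonds are C2-C6 and C4-C7.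

B: So which bonds must change?

A: Si8-C3 forms and Si8-C6 breaks. C6-C2 rises to a double bond, and so does C7-C4. C3-C7 drops to a single bond, and so does C4-C2.

B: Is C2 a reacting atom too, then?

A: C2 keeps its acetoxymethyl group, yet both of the ring bonds C6-C2 and C4-C2 change their order.

B: What kind of step is that?

A: The step drawn here, read from left to right, is a [1,5]-sigmatropic shift of a silyl group around a cyclopentadiene ring.

B: Leaving numbers aside, what would someone expect from the structures alone?

A: The forecaster reasoned that silicon was large and polarizable and that its bond to carbon was long and relatively weak. It thought that low-lying empty orbitals would let silicon bridge two carbons comfortably. The forecaster reasoned that the ring held C3 and C6 close together, so the silicon would travel only a short arc. It expected a low barrier from all this.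

B: Would the acetoxymethyl group on C2 disturb that?

A: The forecaster judged it a saturated, weakly perturbing group. It expected the transition state to stay near the midpoint, that is, central.

B: And the two bonds to silicon?

A: The forecaster pictured the bond to C3 forming as the bond to C6 breaks, in a single event. It expected the two changes to run together and the path to have one stage.

B: Then let us follow the path. What do we need to agree on?

A: Two conventions. Unless something else is named, an energy here is an electronic energy at B3LYP-D3(BJ)/def2-SVP in the gas phase, and a barrier is counted from the minimum at the reactant end of the path. By bond order is meant the Wiberg bond order in the IAO basis.

B: What is there to look at on the reactant side of the saddle?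

A: Keep an eye on silicon and its two ring carbons: at 24% of the stretch of the path in which the bonds change the electronic energy at B3LYP-D3(BJ)/def2-SVP in the gas phase is 8.0 kcal/mol above the minimum at the reactant end of the path, with Si8-C3 at 2.35 Å (bond order 0.17), Si8-C6 at 2.00 Å (0.69).

B: Where does the saddle itself lie?

A: The transition state comes at 45% of the stretch of the path in which the bonds change.

B: How high is it?

A: The climb comes out as a barrier in electronic energy above the minimum at the reactant end of the path at B3LYP-D3(BJ)/def2-SVP in the gas phase that comes to 13.2 kcal/mol. Beside it stands a barrier in electronic energy above the minimum at the reactant end of the path at ωB97M-V/def2-TZVP//B3LYP-D3(BJ)/def2-SVP in the gas phase that comes to 11.8 kcal/mol.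

B: How does the forecast of the height stand?

A: For the height, the blind forecast of 15.0 kcal/mol for the barrier in electronic energy above the minimum at the reactant end of the path at B3LYP-D3(BJ)/def2-SVP in the gas phase was 1.8 kcal/mol too high, which counts as a hit.

B: Do the two silicon bonds change together or one after the other?

A: Si8-C3 reaches half of its change at 44% of the stretch of the path in which the bonds change. Si8-C6 reaches half of its change at 44% of that stretch. As for the sequence, the blind forecast that the two bonds would change together along the path is left without a verdict here.

B: And the place of the saddle on the path, judged by the bonds?

A: The forecast that the transition state would be central holds: judged by how far the bond changes have come, the transition state is central. Turning to the profile as a whole, the forecast that the path would run in one stage holds: the path runs in one stage.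

B: What is left to look at on the product side of the saddle?

A: Look once more at silicon and its two ring carbons: at 99% of the stretch of the path in which the bonds change the electronic energy at B3LYP-D3(BJ)/def2-SVP in the gas phase is 3.4 kcal/mol above the minimum at the reactant end of the path, with Si8-C3 at 1.95 Å (bond order 0.76), Si8-C6 at 2.58 Å (0.07). The point at 99% of that stretch is not the path's end: its energy stands 2.9 kcal/mol above the minimum at the product end of the path. The calculation gives a reaction energy in electronic energy between the minima at the two ends of the path at B3LYP-D3(BJ)/def2-SVP in the gas phase that comes to 0.5 kcal/mol.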